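`C[C:4](Cl)=[C:5]=O.C[C:1](F)=[C:3]=O`

Two bonds have to be made in this step, C4-C3 and C5-C1, and none has to be broken outright, as you can read off the reaction as drawn: `C[C:4](Cl)=[C:5]=O.C[C:1](F)=[C:3]=O>>C[C@:4]1(Cl)[C:5](=O)[C@@:1](C)(F)[C:3]1=O`. The step drawn here, read from left to right, is a [2+2] cycloaddition of two ketenes to a cyclobutane-1,3-dione. What are the two molecules? Both are ketenes, and each carries a methyl group and one halogen atom on its substituted end. In the left-hand molecule, C4 bears the methyl group and a chlorine atom and stands in a double bond to C5, and C5 holds a double bond to its oxygen. In the right-hand molecule, C1 bears the methyl group and a fluorine atom and stands in a double bond to C3, and C3 holds a double bond to its oxygen. Which atom bonds to which? Follow the labels, and you see that the pairing crosses over. C4, the chlorine-bearing carbon, forms its new bond to C3, the oxygen-bearing carbon of the other molecule. C5, the oxygen-bearing carbon of the chlorine compound, forms its new bond to C1, the fluorine-bearing carbon. And what becomes of the carbon-carbon double bonds? C4-C5 drops to a single bond, and C1-C3 drops to a single bond. Both carbon-oxygen double bonds stay as drawn. What you get is a four-membered carbon ring, running C4, C5, C1, C3. C4 now bears chlorine and methyl, C1 bears fluorine and methyl, and C5 and C3, opposite each other, are ring carbonyl carbons.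

On geometries from B3LYP-D3(BJ)/def2-SVP throughout: electronic energies in the gas phase, with barriers from the complex of the two partners. From the separated molecules this step's barrier at B3LYP-D3(BJ)/def2-SVP reads 1.5 kcal/mol; they first bind to a complex 6.4 kcal/mol below them, and from that complex the barriers here are counted. The depth of the complex is no sharp number here: in a double-zeta basis close partners borrow each other's basis functions, and that lowers both the complex and the transition state by a few kcal/mol against the separated molecules. 7.9 kcal/mol at B3LYP-D3(BJ)/def2-SVP, 9.7 kcal/mol at B3LYP-D3(BJ)/def2-TZVP: this step's barrier moves by +1.8 kcal/mol between the two. That move has a median of +1.1 kcal/mol in its class (102 steps computed alike) and runs from +0.2 kcal/mol to +1.9 kcal/mol in eight of ten: this step lies inside that span. For a next step of this class computed alike: add the class's median to the barrier at B3LYP-D3(BJ)/def2-SVP and allow for 0.9 kcal/mol: in eight of ten or more of these steps the sum lay that near the barrier at B3LYP-D3(BJ)/def2-TZVP. This step's own sum, 9.0 kcal/mol, misses its barrier at B3LYP-D3(BJ)/def2-TZVP by 0.7 kcal/mol: within the allowance; taken as it is, the barrier at B3LYP-D3(BJ)/def2-SVP misses that at B3LYP-D3(BJ)/def2-TZVP by 1.8 kcal/mol; this step is one of the 102 steps counted.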